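In `C[N:7]1[CH2:6][CH2:8][C:9]1=O>>C[N:7]=[C:9]=O.[CH2:6]=[CH2:8]` the bonds to be broken are C8-C9 and C6-N7, and the bonds to be made double are C8-C6 and N7-C9. The step drawn here, read from left to right, is a [2+2] cycloreversion of a beta-lactam to an alkene and an isocyanate. The reactant, `C[N:7]1[CH2:6][CH2:8][C:9]1=O`, holds a single ring of four atoms, running from N7 through C6, C8 and C9 and back to N7. Nitrogen N7 carries a methyl group outside the ring and is bonded to two ring carbons, C6 and C9. C6 and C8 are methylene carbons, each bearing two hydrogens, and a single bond joins them. C9 is the carbonyl carbon: it bears a doubly bonded oxygen and stands between N7 and C8, and N7-C9 is the amide bond of the lactam. Neither methylene carbon has a substituent. The two bonds that break lie on opposite sides of the ring: C8-C9 joins a methylene carbon to the carbonyl carbon, and C6-N7 joins the other methylene carbon to nitrogen. C8-C6 and N7-C9 are the other pair of opposite sides. Each of these two atom pairs is already bonded in the reactant, and no new connection between atoms is made. The methyl group and the carbonyl oxygen have no bond among those that change. In the products the ring is gone: C8-C6 rises to a double bond, and N7-C9 rises to a double bond. The alkene is `C=C`, its two carbons bearing hydrogens and nothing else. The isocyanate is `CN=C=O`, where the carbon bears two double bonds, one to nitrogen and one to oxygen, and the nitrogen keeps its methyl group. On geometries from B3LYP-D3(BJ)/def2-SVP throughout: electronic energies in the gas phase, with barriers from the reactant at its lowest located minimum. The barrier of this step: 59.1 kcal/mol at B3LYP/def2-SVP; 59.0 kcal/mol at B3LYP-D3(BJ)/def2-SVP; the move, -0.1 kcal/mol. Over 43 steps of the class, computed alike, that change has a median of 0.0 kcal/mol; its middle eight tenths run from -0.4 kcal/mol to +0.3 kcal/mol: this step lies inside that span. Between B3LYP/def2-SVP and B3LYP-D3(BJ)/def2-SVP the class's median move is small, 0.0 kcal/mol: on a next step of this class computed alike it is the allowance that counts: 0.4 kcal/mol around the barrier at B3LYP/def2-SVP with the median added, as in eight of ten or more of these steps. This step's own sum, 59.1 kcal/mol, misses its barrier at B3LYP-D3(BJ)/def2-SVP by 0.1 kcal/mol: within the allowance; with nothing added the two barriers lie 0.1 kcal/mol apart; this step is one of the 43 steps counted.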